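The question is what each further level of theory does to the barrier of the step below, and how high that barrier is at each level.

The step as drawn is `C[S@:9](=O)C1CC1.Clc1ccc([C:4](=[O:7])[O:8][OH:1])cc1>>C[S@:9](=O)(C1CC1)=[O:1].Clc1ccc([C:4]([OH:7])=[O:8])cc1`. In `C[S@:9](=O)C1CC1`, S9 carries a methyl group, a cyclopropyl group and one oxygen. In `[O:7]=[C:4]([O:8][OH:1])c1ccc(Cl)cc1`, C4 stands on a benzene ring with a chlorine para to it, and C4 also bears the doubly bonded O7 and the singly bonded O8. O8 is joined to O1, and O1 carries H1. Comparing the two sides, two bonds form and two break. S9-O1 forms and O1-O8 breaks, which hands O1 over to S9. O1-H1 breaks and H1-O7 forms, which carries H1 across to O7. C4-O7 drops to a single bond, and O8-C4 rises to a double bond, which leaves a carboxylic acid on the ring.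

As drawn, from left to right, this step is an oxidation of a sulfoxide to a sulfone by a peracid.

The saddle point and the minima on both sides were optimised at B3LYP-D3(BJ)/def2-SVP, and every other level here is a single point on those geometries. Two questions stand open. How far does the barrier differ when only the basis set is changed? How far does it differ at M06-2X/6-311+G(d,p) and at ωB97M-V/def2-TZVP?

Unless something else is named, an energy here is an electronic energy at B3LYP-D3(BJ)/def2-SVP in the gas phase, and a barrier is counted from the separated molecules.

Take the basis sets to begin with: in electronic energy in the gas phase, the change from B3LYP-D3(BJ)/def2-SVP to B3LYP-D3(BJ)/6-31G(d)//B3LYP-D3(BJ)/def2-SVP lowers the barrier, counted from the separated molecules, by 1.8 kcal/mol. Staying with the same functional, in electronic energy in the gas phase, the change from B3LYP-D3(BJ)/def2-SVP to B3LYP-D3(BJ)/def2-TZVP//B3LYP-D3(BJ)/def2-SVP moves the barrier, counted from the separated molecules, by 0.7 kcal/mol, which counts as about the same. Next come the two levels built on other functionals. For the first of them, in electronic energy in the gas phase, the change from B3LYP-D3(BJ)/def2-SVP to M06-2X/6-311+G(d,p)//B3LYP-D3(BJ)/def2-SVP raises the barrier, counted from the separated molecules, by 12.9 kcal/mol. For the second, in electronic energy in the gas phase, the change from B3LYP-D3(BJ)/def2-SVP to ωB97M-V/def2-TZVP//B3LYP-D3(BJ)/def2-SVP raises the barrier, counted from the separated molecules, by 10.9 kcal/mol.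

How high, then, is the barrier itself? On the geometries optimised at B3LYP-D3(BJ)/def2-SVP, the saddle point's and those of the minima on both sides, the barrier in electronic energy above the separated molecules in the gas phase comes to 4.9 kcal/mol at B3LYP-D3(BJ)/def2-SVP, 3.1 kcal/mol at B3LYP-D3(BJ)/6-31G(d), 5.6 kcal/mol at B3LYP-D3(BJ)/def2-TZVP, 17.8 kcal/mol at M06-2X/6-311+G(d,p) and 15.8 kcal/mol at ωB97M-V/def2-TZVP.

What remains is the energy between the two sides of the step, taken in the same order of levels. The calculation starts from a reaction energy of -54.0 kcal/mol in electronic energy between the separate, relaxed molecules of the two sides at B3LYP-D3(BJ)/def2-SVP in the gas phase. The first change of basis set brings a reaction energy of -56.8 kcal/mol in electronic energy between the separate, relaxed molecules of the two sides at B3LYP-D3(BJ)/6-31G(d)//B3LYP-D3(BJ)/def2-SVP in the gas phase. The second brings a reaction energy of -70.4 kcal/mol in electronic energy between the separate, relaxed molecules of the two sides at B3LYP-D3(BJ)/def2-TZVP//B3LYP-D3(BJ)/def2-SVP in the gas phase. Among the other functionals, the step has a reaction energy of -57.9 kcal/mol in electronic energy between the separate, relaxed molecules of the two sides at M06-2X/6-311+G(d,p)//B3LYP-D3(BJ)/def2-SVP in the gas phase. The last level gives a reaction energy of -72.4 kcal/mol in electronic energy between the separate, relaxed molecules of the two sides at ωB97M-V/def2-TZVP//B3LYP-D3(BJ)/def2-SVP in the gas phase.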